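Study note: one step, one saddle point, several barriers. Reading `CCOC(=O)[C@@H:4]([CH:7]=[CH2:3])[O:9][C:8](C(Cl)(Cl)Cl)=[NH:6]>>CCOC(=O)/[CH:4]=[CH:7]/[CH2:3][NH:6][C:8](C(Cl)(Cl)Cl)=[O:9]` from the left: C4 carries the ester group and O9, C7 stands next to it with its double bond to the terminal C3, and C8, between O9 and N6, carries the trichloromethyl group. As drawn, from left to right, this step is a [3,3]-sigmatropic rearrangement of an allylic imidate to an amide (the Overman type). N6-C3 forms and O9-C4 breaks. C8-O9 rises to a double bond, C4-C7 rises to a double bond, N6-C8 drops to a single bond, and C7-C3 drops to a single bond. In the product C4 still carries the ester group, and C8 is now the amide carbon, bonded to both O9 and N6. At the saddle point of the calculation the reacting atoms form a ring of six atoms, a chair.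

What I need to pin down: how high is the barrier, and counted from where? How far does the figure move when the level changes on the same geometries? What does a continuum solvent do to it?

The convention comes first: unless something else is named, an energy here is an electronic energy at ωB97M-V/def2-TZVP on geometries from B3LYP-D3(BJ)/def2-SVP in the gas phase, and a barrier is counted from the reactant at its lowest located minimum. On that footing the calculation finds for this step a barrier of 36.1 kcal/mol in electronic energy above the reactant at its lowest located minimum at ωB97M-V/def2-TZVP//B3LYP-D3(BJ)/def2-SVP in the gas phase.

Now the starting point. There is one reactant molecule here. The end of the path is a second starting point. From there the step comes out with a barrier of 33.9 kcal/mol in electronic energy above the minimum at the reactant end of the path at ωB97M-V/def2-TZVP//B3LYP-D3(BJ)/def2-SVP in the gas phase.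

Next the level, with the geometries held fixed. On the geometries optimised at B3LYP-D3(BJ)/def2-SVP, the saddle point's and those of the minima on both sides, the barrier in electronic energy above the reactant at its lowest located minimum in the gas phase comes to 29.4 kcal/mol at B3LYP-D3(BJ)/def2-SVP, 37.5 kcal/mol at M06-2X/6-311+G(d,p), 37.9 kcal/mol at M06-2X/def2-TZVP, 32.0 kcal/mol at PBE0-D3(BJ)/def2-TZVP and 36.1 kcal/mol at ωB97M-V/def2-TZVP. Each of these can be read as a shift against the level the geometries came from. For the first comparison, in electronic energy in the gas phase, the change from B3LYP-D3(BJ)/def2-SVP to M06-2X/6-311+G(d,p)//B3LYP-D3(BJ)/def2-SVP raises the barrier, counted from the reactant at its lowest located minimum, by 8.1 kcal/mol. Likewise, in electronic energy in the gas phase, the change from B3LYP-D3(BJ)/def2-SVP to M06-2X/def2-TZVP//B3LYP-D3(BJ)/def2-SVP raises the barrier, counted from the reactant at its lowest located minimum, by 8.5 kcal/mol. And in electronic energy in the gas phase, the change from B3LYP-D3(BJ)/def2-SVP to PBE0-D3(BJ)/def2-TZVP//B3LYP-D3(BJ)/def2-SVP raises the barrier, counted from the reactant at its lowest located minimum, by 2.6 kcal/mol.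

Last come the continuum solvents. Going from the gas phase to a conductor-like polarizable continuum model of acetonitrile at B3LYP-D3(BJ)/def2-SVP, in electronic energy, lowers the barrier, counted from the reactant at its lowest located minimum, by 1.7 kcal/mol. Beside it, going from the gas phase to the SMD (solvation model based on density) continuum model of acetonitrile at B3LYP-D3(BJ)/def2-SVP, in electronic energy, lowers the barrier, counted from the reactant at its lowest located minimum, by 1.8 kcal/mol. For the second solvent, going from the gas phase to a conductor-like polarizable continuum model of toluene at B3LYP-D3(BJ)/def2-SVP, in electronic energy, moves the barrier, counted from the reactant at its lowest located minimum, by 0.8 kcal/mol, which counts as about the same. With the other model of that solvent, going from the gas phase to the SMD (solvation model based on density) continuum model of toluene at B3LYP-D3(BJ)/def2-SVP, in electronic energy, moves the barrier, counted from the reactant at its lowest located minimum, by 0.8 kcal/mol, which counts as about the same.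

Where does the step lead? The calculation gives a -23.4 kcal/mol reaction energy in electronic energy between the minima at the two ends of the path at ωB97M-V/def2-TZVP//B3LYP-D3(BJ)/def2-SVP in the gas phase. The step also shows a -27.0 kcal/mol reaction energy in electronic energy between the minima at the two ends of the path at B3LYP-D3(BJ)/def2-SVP in the gas phase.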